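The forecaster thought first of the charges as drawn. It reasoned that a species with a positive oxygen between two nitrogens, one of them formally anionic and carrying only a methyl group, should be high in energy and very reactive. The forecaster argued that removing both formal charges by making two ordinary single bonds should release a great deal of energy. From that driving force the forecaster inferred that the barrier would be low. It reasoned further that the transition state would come early, with the hydroxyl hydrogen expected to sit still close to its oxygen. The forecaster therefore expected a bond from oxygen to hydrogen stretched only a little, and it expected the distance from that hydrogen to the receiving nitrogen to remain long.

What has to be known before any of this can be tested? To begin with, who is who: partner A is `[H]/[N:7]=[O+:3]/[N-:8]C`, which bears O3, N7 and N8, and partner B is `C[OH:1]`, which bears O1 and H1. The drawn structures then fix the changes. N8-O1 forms, N7-H1 forms, and O1-H1 breaks, so the alcohol is added across the two nitrogen ends and the product is `CON(C)ON`.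

Where does the hydrogen stand at the saddle point? A reference is needed for the bond that it leaves, and the optimised complex has O1-H1 measuring 0.98 Å at the reactant end of the path. At the top of the path the same bond appears as O1-H1 measuring 1.30 Å at the transition state. On this length, the forecast of 1.08 Å for O1-H1 came out 0.22 Å too short.

And the other side of the transfer? The saddle-point geometry has N7-H1 measuring 1.22 Å, to be set beside N7-H1 measuring 1.02 Å at the product end of the path. The blind forecast of 1.40 Å for N7-H1 at the transition state came out 0.18 Å too long.

The heavy-atom contact is the remaining distance to ask about. The calculation finds N8-O1 measuring 2.19 Å, against N8-O1 measuring 1.42 Å at the product end of the path.

Lengths alone do not say how far a bond has changed, and that calls for bond orders. A convention comes with them: the charges are IAO charges and the bond orders are of Wiberg's kind, in the IAO basis, at B3LYP-D3(BJ)/def2-SVP. For the hydrogen's two bonds, O1-H1 has made 54% of its change in bond order at the transition state, and N7-H1 has made 55% of its change in bond order. For the bond between nitrogen and oxygen, N8-O1 has made 33% of its change in bond order. Over all of them, on average the three forming and breaking bonds stand at 47% of their change in bond order. Concerning the place of the saddle point along the path, the blind forecast that the transition state would be early does not hold: this is a central transition state.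

How high is the climb, and from where is it counted? The convention has to be fixed beforehand: unless something else is named, an energy here is an electronic energy at ωB97M-V/def2-TZVP on geometries from B3LYP-D3(BJ)/def2-SVP in the gas phase, and a barrier is counted from the complex of the two partners. What lies at the far end of the path is a reaction energy in electronic energy between the minima at the two ends of the path at ωB97M-V/def2-TZVP//B3LYP-D3(BJ)/def2-SVP in the gas phase that comes to -23.6 kcal/mol. For the climb itself the computed result is a barrier in electronic energy above the complex of the two partners at ωB97M-V/def2-TZVP//B3LYP-D3(BJ)/def2-SVP in the gas phase that comes to 22.6 kcal/mol. Against that number, the blind forecast of 9.0 kcal/mol for the barrier in electronic energy above the complex of the two partners at ωB97M-V/def2-TZVP//B3LYP-D3(BJ)/def2-SVP in the gas phase came out 13.6 kcal/mol too low.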